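A: Here is all one sees at the start: `FC(F)(F)[C:8]#[C:5][CH2:4][O:7][S:3]Cc1ccccc1>>FC(F)(F)[C:8](=[C:5]=[CH2:4])[S@:3](Cc1ccccc1)=[O:7]`. As drawn, from left to right, this step is a [2,3]-sigmatropic rearrangement of a propargylic sulfenate to an allenyl sulfoxide.

B: What did the forecaster think at first sight?

A: The forecaster reasoned that the trifluoromethyl group on C8 should pull electrons away and make that carbon a better acceptor for the soft sulfur. It expected the empty orbital of the alkyne at C8 to sink in energy, and it argued that the barrier should come down with it.

B: Which atoms have to move? Read the drawing for me.

A: In the reactant O7 sits between C4 and S3. C5 carries C4 and is triple-bonded to C8, which bears the trifluoromethyl group. In the product S3 is bonded to C8 and to O7, and C4 is a methylene end on C5. So C8-S3 forms and C4-O7 breaks.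

B: What look did the forecaster give those two bonds at the saddle point?

A: The forecaster expected C8-S3 to stay long there, since sulfur bonds would be long and the new bond should still be some way from its final length. The breaking C4-O7 should be stretched clearly past a normal length.

B: And the overall shape?

A: The forecaster reasoned that making and breaking should both stand partway along, so the transition state should be central.

B: How high is the climb, then?

A: Energies are given in free energy (harmonic, 1 M) at ωB97M-V/def2-TZVP//B3LYP-D3(BJ)/def2-SVP in the gas phase, unless something else is named, and a barrier is counted from the minimum at the reactant end of the path. The calculation gives a barrier of 15.6 kcal/mol in free energy (harmonic, 1 M) above the minimum at the reactant end of the path at ωB97M-V/def2-TZVP//B3LYP-D3(BJ)/def2-SVP in the gas phase. The blind forecast of 18.0 kcal/mol for the barrier in free energy (harmonic, 1 M) above the minimum at the reactant end of the path at ωB97M-V/def2-TZVP//B3LYP-D3(BJ)/def2-SVP in the gas phase was 2.4 kcal/mol too high.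

B: And the two ends of the path against each other?

A: The step carries a -7.4 kcal/mol reaction energy in free energy (harmonic, 1 M) between the minima at the two ends of the path at ωB97M-V/def2-TZVP//B3LYP-D3(BJ)/def2-SVP in the gas phase.

B: Now the forming bond. How long is C8-S3 at the saddle point?

A: The product has C8-S3 measuring 1.85 Å at the product end of the path, and the optimised saddle point has C8-S3 measuring 2.02 Å at the transition state. The forecast of 2.40 Å for C8-S3 was 0.38 Å too long.

B: The breaking bond?

A: The reactant holds C4-O7 measuring 1.42 Å at the reactant end of the path, and the computed saddle point shows C4-O7 measuring 1.69 Å at the transition state. The forecast of 1.95 Å for C4-O7 was 0.26 Å too long.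

B: How does the charge sit on sulfur and oxygen along the way?

A: Charges are IAO charges and bond orders are Wiberg bond orders in the IAO basis, at B3LYP-D3(BJ)/def2-SVP. The reactant has a charge of 0.32 e on S3 at the reactant end of the path, and the saddle point has a charge of 0.78 e on S3 at the transition state. For the oxygen, the reactant has a charge of -0.49 e on O7 at the reactant end of the path, and the saddle point has a charge of -0.61 e on O7 at the transition state.

B: And how far have the bonds come?

A: The saddle point has C8-S3 with a bond order of 0.62 and C4-O7 with a bond order of 0.62. Beside them stand C5-C4 with a bond order of 1.31, O7-S3 with a bond order of 1.05 and C8-C5 with a bond order of 2.09. C8-S3 stands at 78% of its change in bond order, and C4-O7 stands at 36% of its change in bond order. C8-S3 is further along than C4-O7 at the transition state. On average the two forming and breaking bonds stand at 57% of their change in bond order at the transition state, with a synchronicity of 0.62 at the transition state. The blind forecast that the transition state would be central holds: the transition state is central.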